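The question is how high the barrier is for `COC/[CH:7]=[CH:6]/[CH:2]=[CH2:1].FC(F)C[CH:9]=[O:8]>>COC[C@H:7]1[CH:6]=[CH:2][CH2:1][O:8][C@H:9]1CC(F)F`, how long C7-C9 and C1-O8 are at the transition state, and where that transition state lies on the path.

On seeing the structures the forecaster reasoned that neither molecule carried strong activation. The forecaster expected a plain thermal reaction with only a mild pull from the difluoromethyl group on the carbonyl.

As drawn, from left to right, this step is a hetero-Diels-Alder reaction of a diene with a heterodienophile.

Partner A is `[CH2:1]=[CH:2]/[CH:6]=[CH:7]/COC`, which bears C1, C2, C6 and C7, and partner B is `[O:8]=[CH:9]CC(F)F`, which bears O8 and C9. Partner A carries a methoxymethyl group on C7, and partner B carries a difluoroethyl chain on C9. Two bonds form, C7-C9 and C1-O8, and these close a six-membered ring that contains O8. C6-C2 rises to a double bond. C7-C6 drops to a single bond, C2-C1 drops to a single bond and C9-O8 drops to a single bond.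

The forecaster reasoned that the carbonyl pi bond was strong. It argued that the oxygen was a poorly nucleophilic end for a new bond. The forecaster concluded that the barrier should stand above that of a comparable all-carbon case. It expected the difluoro substitution to shave a little from that barrier. The forecaster argued that polarization should make the two new bonds unequal. C7-C9 should be the shorter partial bond, since it would form at the electrophilic carbonyl carbon. C1-O8 should stay longer, since it would form to the oxygen end and to the unsubstituted terminus. The forecaster judged the transition state to be central.

The calculation has a saddle point with a single imaginary frequency of 538i cm-1, and the path has a single stage. This transition state is endo, and its reacting atoms form a ring of six atoms. Of the stretching of the two forming bonds in the imaginary mode, C7-C9 makes up 56%.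

Start with the carbon-carbon contact: the optimised structure has C7-C9 measuring 2.05 Å at the transition state. The forecast of 2.10 Å for C7-C9 turned out 0.05 Å too long, which counts as a hit. For the carbon-oxygen contact the saddle point shows C1-O8 measuring 2.02 Å. The forecast of 2.30 Å for C1-O8 turned out 0.28 Å too long. For reference, the two new bonds appear as C7-C9 measuring 1.54 Å at the product end of the path and C1-O8 measuring 1.41 Å.

The position of the transition state is the next question. The bond orders are of Wiberg's kind, in the IAO basis and the charges are IAO charges, at B3LYP-D3(BJ)/def2-SVP. The two new bonds stand at a bond order of 0.46 for C7-C9 at the transition state and a bond order of 0.36 for C1-O8. Along the four-carbon diene unit of partner A the same structure carries a bond order of 1.42 for C6-C2, a bond order of 1.38 for C7-C6 and a bond order of 1.47 for C2-C1. The carbonyl unit of partner B has a bond order of 1.43 for C9-O8. In terms of progress, C7-C9 has made 47% of its change in bond order, and C1-O8 has made 37% of its change in bond order. The two forming bonds have made 42% of their change in bond order on average. The blind forecast that the transition state would be central holds: the transition state is central.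

Energies enter from here on. Here the level is ωB97X-D/def2-TZVP//B3LYP-D3(BJ)/def2-SVP in the gas phase, energies are told in electronic energy and a barrier is measured from the separated molecules, save where something else is named. The frontier orbitals of the two molecules come next. The gap from the HOMO of partner B to the LUMO of partner A at B3LYP-D3(BJ)/def2-SVP, 6.7 eV, is larger than the gap from the HOMO of partner A to the LUMO of partner B at B3LYP-D3(BJ)/def2-SVP, 4.8 eV.

Across the new contacts, partner A has given up 0.22 e of charge at the transition state, and partner B has taken up 0.22 e of charge at the transition state. The carbonyl carbon shows a charge of 0.27 e on C9 at the reactant end of the path and then a charge of 0.16 e on C9 at the transition state. The carbonyl oxygen shows a charge of -0.37 e on O8 at the reactant end of the path and then a charge of -0.45 e on O8 at the transition state.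

The energy of the saddle point can be taken apart by partner. The 26.9 kcal/mol of electronic energy to distort partner A, the 14.9 kcal/mol of electronic energy to distort partner B and the electronic interaction energy of -24.8 kcal/mol between them add up to the barrier of 17.0 kcal/mol in electronic energy above the separated molecules at B3LYP-D3(BJ)/def2-SVP in the gas phase. Across the whole step the balance is a -25.5 kcal/mol reaction energy in electronic energy between the separate, relaxed molecules of the two sides at ωB97X-D/def2-TZVP//B3LYP-D3(BJ)/def2-SVP in the gas phase.

The remaining question is the height of the barrier itself. Level after level on the same structures (the saddle point and the minima on both sides, from B3LYP-D3(BJ)/def2-SVP), the barrier in electronic energy above the separated molecules in the gas phase reads 17.0 kcal/mol at B3LYP-D3(BJ)/def2-SVP, 21.1 kcal/mol at M06-2X/6-311+G(d,p), 22.7 kcal/mol at ωB97M-V/def2-TZVP, 20.1 kcal/mol at ωB97X-D/def2-SVP and 24.1 kcal/mol at ωB97X-D/def2-TZVP. The blind forecast of 29.0 kcal/mol for the barrier in electronic energy above the separated molecules at ωB97X-D/def2-TZVP//B3LYP-D3(BJ)/def2-SVP in the gas phase turned out 4.9 kcal/mol too high.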